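The one bond to be made in `COC(=O)c1ccc(/[N:5]=[CH:1]/[C:4](C(F)(F)F)=[N+:3]=[N-:6])cc1>>COC(=O)c1ccc(-[n:5]2[cH:1][c:4](C(F)(F)F)[n:3][n:6]2)cc1` is N5-N6, and no bond has to be broken. The step drawn here, read from left to right, is a ring closure of an alpha-diazoimine to a 1,2,3-triazole. The reactant is an open chain of five atoms, running N5, C1, C4, N3, N6, whose two ends are not yet joined. N5 is the imine nitrogen: it carries a benzene ring and is linked by a double bond to C1. That benzene ring bears a methyl ester group para to N5. C1 carries one hydrogen and is linked by a single bond to C4. C4 is the diazo carbon; besides C1 it bears the trifluoromethyl group, and a double bond ties it to N3. N3 is the central nitrogen of the diazo group and carries the formal positive charge. A second double bond ties N3 to the terminal atom N6, which carries the formal negative charge and has N3 as its one neighbour. The new N5-N6 bond joins the two ends of the chain into a five-membered ring, and the product carries no formal charges. N5 now bears three ring-and-substituent bonds, to N6, to C1 and to the benzene ring, and N6 now has two nitrogen neighbours. In a Kekulé drawing of the ring, N5-C1 and C4-N3 each drop to a single bond and C1-C4 rises to a double bond. The geometries come from B3LYP-D3(BJ)/def2-SVP; the barriers, electronic energies in the gas phase, count from the minimum at the reactant end of the path. At B3LYP-D3(BJ)/def2-SVP this step's barrier is 6.0 kcal/mol, at ωB97M-V/def2-TZVP 8.6 kcal/mol: a move by +2.6 kcal/mol. Computed alike, 39 steps of its class show a median move of +2.3 kcal/mol; the middle eight tenths reach from +2.0 kcal/mol to +2.3 kcal/mol: this step lies over the upper end of that span. For a next step computed alike, put the ωB97M-V/def2-TZVP barrier at the B3LYP-D3(BJ)/def2-SVP barrier plus the class's median, allowance 0.3 kcal/mol: no fewer than eight of ten counted steps lay within the allowance. Left as it stands, this step's 6.0 kcal/mol at B3LYP-D3(BJ)/def2-SVP lies 2.6 kcal/mol from its barrier at ωB97M-V/def2-TZVP; counting the median in, the sum is 8.3 kcal/mol, the distance 0.3 kcal/mol: within the allowance; the allowance is the greater distance from the median to an end of the span, so a step past the end nearer the median may still lie within it. None of the 39 steps counted is this step.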